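`COC(=O)O[C:8](/[CH:6]=[N:1]/C)=[N+:3]=[N-:4]`

One bond has to be made, N1-N4, and no bond is marked as broken in the reaction as drawn: `COC(=O)O[C:8](/[CH:6]=[N:1]/C)=[N+:3]=[N-:4]>>COC(=O)O[c:8]1[cH:6][n:1](C)[n:4][n:3]1`. As drawn, from left to right, this step is a ring closure of an alpha-diazoimine to a 1,2,3-triazole.

The reactant is an open chain of five reacting atoms, read from end to end as N1, C6, C8, N3 and N4. At one end stands the imine: N1 carries a methyl group and is double-bonded to C6, and C6 carries one hydrogen. A single bond joins C6 to C8, the diazo carbon. C8 bears no hydrogen. Besides C6, it is bonded to the diazo group and to an oxygen atom of a methyl carbonate group, whose carbonyl carbon carries a methoxy group in turn. In the diazo group, C8 is double-bonded to N3 and N3 is double-bonded to N4, with the formal positive charge on N3 and the formal negative charge on N4. N4 is the terminal atom of the chain and bears no substituent. The methyl group on N1 and the methyl carbonate group on C8 stand outside the reacting atoms, and the bonds to them are single on both sides of the arrow.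

The new bond joins the two ends of the chain, N1 and N4, and closes a five-membered ring. In this ring C6-C8 gains double-bond character, and N1-C6 and C8-N3 each drop to a single bond. N1 bears its methyl group and two ring bonds, C6 keeps its hydrogen, C8 keeps the carbonate oxygen, and N3 and N4 carry no substituent and no formal charge.

On geometries from B3LYP-D3(BJ)/def2-SVP throughout: electronic energies in the gas phase, with barriers from the reactant at its lowest located minimum. This step's barrier reads 6.1 kcal/mol at B3LYP-D3(BJ)/def2-SVP and 8.0 kcal/mol at ωB97M-V/def2-TZVP, a move by +1.9 kcal/mol. The 65 steps of its class computed alike show +1.9 kcal/mol in the median for that change, eight of ten between +0.4 kcal/mol and +2.6 kcal/mol: this step lies inside that span. The barrier at B3LYP-D3(BJ)/def2-SVP with the class's median added came within 1.5 kcal/mol of the barrier at ωB97M-V/def2-TZVP in eight of ten or more of these steps: allow for as much on a next step of the class. On this step itself 6.1 kcal/mol with the median added gives 8.0 kcal/mol, 0.0 kcal/mol from the 8.0 kcal/mol at ωB97M-V/def2-TZVP: within that allowance; with nothing added the two barriers lie 1.9 kcal/mol apart; this step is one of the 65 steps counted.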